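`[BH3-:5][NH3+:8].C1CC([C:4](C2CC2)=[O:9])C1`

The carbonyl carbon C4 of the ketone `C1CC([C:4](C2CC2)=[O:9])C1` carries no hydrogen: besides the oxygen O9, its neighbours are two ring carbons, one belonging to a cyclopropyl group with its three-membered ring and the other to a cyclobutyl group with its four-membered ring. Each of these two neighbouring carbons bears one hydrogen. The other molecule is ammonia borane, `[BH3-:5][NH3+:8]`, in which boron B5 and nitrogen N8 are directly joined and carry formal negative and positive charges, respectively. B5 bears three hydrogens, H5 among them, and N8 bears three, H8 among them. The two hydrogens that react stand on neighbouring atoms, and they go to the neighbouring atoms C4 and O9. H5 passes from boron to carbon: B5-H5 breaks and H5-C4 forms. H8 passes from nitrogen to oxygen: H8-N8 breaks and H8-O9 forms. C4-O9 drops to a single bond in the same step. In the alcohol `C1CC([C@@H:4](C2CC2)[OH:9])C1`, C4 now bears the former H5 and O9 bears the former H8. In the uncharged aminoborane `[BH2:5][NH2:8]`, B5 and N8 each bear two hydrogens. This reaction's class has a card (a summary in numbers, counted over reactions of one class), which rests on 41 reactions of our own computing; each is, as drawn, a transfer of two hydrogens from an amine borane to a carbonyl group; these reactions all pair ammonia borane with an aldehyde whose formyl group stands on a saturated carbon, or a ketone, or an amine borane with formaldehyde, an aldehyde whose formyl group stands on a saturated carbon, or a ketone; each holds 8 to 11 non-hydrogen atoms in all. At ωB97M-V/def2-TZVP//B3LYP-D3(BJ)/def2-SVP in the gas phase, all energies are electronic; a barrier counts from the separated molecules. Eight of ten barriers of the card lie between 1.3 kcal/mol and 7.8 kcal/mol; the median is 3.4 kcal/mol. The card checks itself: one member is left out and estimated by the median of the rest, and so each in turn; the mean miss is 2.3 kcal/mol, and for 46% of the members the estimate comes within two kcal/mol. Estimated from the other members alone, this reaction's barrier is 3.4 kcal/mol. This reaction's calculated barrier is 6.8 kcal/mol. Against the card's middle eight tenths this barrier lies inside the span. The estimate came out 3.4 kcal/mol too low, a miss larger than the card's mean error of 2.3 kcal/mol. At the saddle point, for H8-O9 eight of ten of the card's reactions have 1.31 Å to 1.44 Å, the card estimates 1.39 Å, and the calculation gives 1.32 Å; for H5-C4 eight of ten of the card's reactions have 1.37 Å to 1.42 Å, the card estimates 1.40 Å, and the calculation gives 1.39 Å; for H8-N8 eight of ten of the card's reactions have 1.11 Å to 1.18 Å, the card estimates 1.13 Å, and the calculation gives 1.18 Å; for B5-H5 eight of ten of the card's reactions have 1.35 Å to 1.38 Å, the card estimates 1.36 Å, and the calculation gives 1.36 Å.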